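What barrier does the step `C[C:5]1(C(F)(F)F)[CH2:6][C:7](=O)[CH2:1]1>>C[C:5](C(F)(F)F)=[CH2:1].O=[C:7]=[CH2:6]` have, and where does this step stand among the others of its class?

C5 of the ketone `C[C:5]1(C(F)(F)F)[CH2:6][C:7](=O)[CH2:1]1` is a quaternary ring carbon: it bears a methyl group and a trifluoromethyl group, and its two ring bonds run to the methylene carbons C1 and C6. Both methylene carbons are joined to the carbonyl carbon C7, and that closes the four-membered ring. The step drawn here, read from left to right, is a [2+2] cycloreversion of a cyclobutanone to a ketene and an alkene. Two ring bonds break, C6-C5 and C1-C7, and these two bonds share no atom. C5-C1 rises to a double bond, which gives the alkene `[CH2:1]=[C:5](C)C(F)(F)F`: its C5 end bears the methyl and trifluoromethyl groups, and its C1 end is a methylene end. C6-C7 also rises to a double bond, which gives the ketene `[CH2:6]=[C:7]=O`: C7 now has two double bonds, one to C6 and one to oxygen, and C6 is a methylene end.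

Gas phase, electronic energies, barriers from the reactant at its lowest located minimum; the geometries come from B3LYP-D3(BJ)/def2-SVP. Between B3LYP-D3(BJ)/def2-SVP and ωB97M-V/def2-TZVP this step's barrier moves by +7.3 kcal/mol: from 56.6 kcal/mol to 63.9 kcal/mol. Among the 53 steps of its class computed alike the median move is +6.2 kcal/mol; between +4.2 kcal/mol and +8.8 kcal/mol lie eight of ten: this step lies inside that span. On a next step computed alike the B3LYP-D3(BJ)/def2-SVP barrier and the class's median together estimate the barrier that ωB97M-V/def2-TZVP would give, allowance 2.6 kcal/mol: in eight of ten cases or more a counted step stayed within the allowance. The bare distance between this step's two barriers is 7.3 kcal/mol; after the median is added the sum, 62.8 kcal/mol, stands 1.1 kcal/mol away, within the allowance. This step belongs to the 53 steps counted.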